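`CC[N+:3](=[CH2:1])[O-:4].COC[N:8]=[CH2:7]`

An ethyl group sits on the nitrogen N3 of the nitrone `C=[N+]([O-])CC`, and a methoxymethyl group sits on the nitrogen N8 of the imine `C=NCOC`; the reaction as drawn is `CC[N+:3](=[CH2:1])[O-:4].COC[N:8]=[CH2:7]>>CC[N:3]1[CH2:1][N:8](COC)[CH2:7][O:4]1`. The step drawn here, read from left to right, is a 1,3-dipolar cycloaddition of a nitrone to an imine. In the nitrone, N3 carries a formal positive charge and is double-bonded to the methylene carbon C1 and single-bonded to O4, which carries a formal negative charge. The imine has no formal charges; its double bond joins N8 to the methylene carbon C7. C1 and C7 each carry two hydrogens and no other substituent. The product `CC[N:3]1[CH2:1][N:8](COC)[CH2:7][O:4]1` is one neutral molecule, a saturated ring of five atoms in the sequence N3, C1, N8, C7, O4. Two bonds are new on the product side: C1-N8 forms between the methylene end of the nitrone and the imine nitrogen, and O4-C7 forms between the nitrone oxygen and the imine's methylene carbon. No bond of the reactants is gone. C1-N3 drops to a single bond, and N8-C7 drops to a single bond. N3 and O4 carry no formal charge in the product, where N8 is bonded to three carbons and N3 to two carbons and O4. Electronic energies in the gas phase are used throughout; both levels are run on one set of geometries, from B3LYP-D3(BJ)/def2-SVP; each reaction energy is taken between the separate, relaxed molecules of the two sides. The reaction energy of this step is -24.3 kcal/mol at B3LYP-D3(BJ)/def2-SVP, -27.3 kcal/mol at ωB97M-V/def2-TZVP; the shift is -3.0 kcal/mol. For this class (73 counted steps), shifts run from -5.4 kcal/mol to -1.5 kcal/mol in eight cases of ten, with a median of -2.9 kcal/mol; this step is not among those counted; it lies inside that span. For a further step in this class, its reaction energy at B3LYP-D3(BJ)/def2-SVP less 2.9 kcal/mol stands for the one at ωB97M-V/def2-TZVP, with a margin of 2.5 kcal/mol (how far that span reaches from its median); it is the shift's spread that the margin measures: how near either level comes to the true value is another matter; 2.5 kcal/mol of margin on a median of 2.9 kcal/mol is more than half: what carries to a further step is the direction of the shift more than its size. Applied to this step, the rule turns -24.3 kcal/mol into -27.2 kcal/mol (less 2.9 kcal/mol), against -27.3 kcal/mol at ωB97M-V/def2-TZVP, 0.1 kcal/mol away, inside the margin; taken over unchanged, the value at B3LYP-D3(BJ)/def2-SVP would lie 3.0 kcal/mol from the one at ωB97M-V/def2-TZVP.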